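A forecaster was given the structures of this step and no number of the calculation: neither an energy nor a length. The reaction as drawn is `C=C/[CH:6]=[N+:2](\C)[CH2-:1].c1ccc([C:5]#[CH:7])nc1>>C=C[C@H:6]1[N:2](C)[CH2:1][CH:7]=[C:5]1c1ccccn1`. The step drawn here, read from left to right, is a 1,3-dipolar cycloaddition of an azomethine ylide to an alkyne. Partner A is `C=C/[CH:6]=[N+:2](/[CH2-:1])C`, which bears C1, N2 and C6, and partner B is `[CH:7]#[C:5]c1ccccn1`, which bears C5 and C7.

In partner A, N2 carries a methyl group and stands between the methylene end C1 and the methine carbon C6, which carries a vinyl group. In partner B, the pyridine ring stands on C5, and C7 carries a hydrogen. C1-C7 and C6-C5 form, so a ring of five atoms closes: C1, N2, C6, C5 and C7. C5-C7, drawn triple in partner B, is the ring double bond of the product, and C6-N2, drawn double in partner A, is single there.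

The forecaster reasoned that partner A would be a strong nucleophile with a high-lying filled orbital spread over C1 and C6. It reasoned that the pyridine ring would make partner B an acceptor, with its lowest empty orbital weighted toward C7. The bare methylene C1 should therefore reach for the bare alkyne carbon C7, and that contact should be the shorter one at the transition state. The forecaster expected C6-C5 to stay long, because the two substituted ends should have the smaller orbital coefficients. The forecaster judged the step strongly exergonic and expected an early transition state with both forming bonds still stretched. It reasoned that the main cost in free energy would come from bringing two molecules together and freezing their rotations and translations.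

For the energies, the level is ωB97M-V/def2-TZVP//B3LYP-D3(BJ)/def2-SVP in the gas phase, the energies are given in free energy (low modes after Grimme, 1 M) and a barrier is counted from the separated molecules, unless something else is named. The climb to the saddle point comes out in the calculation as a barrier that comes to 10.0 kcal/mol above the separated molecules, in free energy (low modes after Grimme, 1 M) at ωB97M-V/def2-TZVP//B3LYP-D3(BJ)/def2-SVP in the gas phase. The blind forecast of 17.0 kcal/mol for the barrier in free energy (low modes after Grimme, 1 M) above the separated molecules at ωB97M-V/def2-TZVP//B3LYP-D3(BJ)/def2-SVP in the gas phase was 7.0 kcal/mol too high. The balance of the whole step is a reaction energy that comes to -69.1 kcal/mol between the separate, relaxed molecules of the two sides, in free energy (low modes after Grimme, 1 M) at ωB97M-V/def2-TZVP//B3LYP-D3(BJ)/def2-SVP in the gas phase.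

The geometry comes next. The optimised saddle point has a single imaginary frequency of 267i cm-1. Between the substituted ends, the structure has C6-C5 measuring 2.83 Å at the transition state. The forecast of 2.50 Å for C6-C5 was 0.33 Å too short. The contact between the unsubstituted ends has C1-C7 measuring 2.34 Å. Turning to this distance, the forecast of 2.20 Å for C1-C7 was 0.14 Å too short, which counts as a hit. The finished ring has C6-C5 measuring 1.52 Å at the product end of the path and C1-C7 measuring 1.50 Å.

The charges are IAO charges and the bond orders are of Wiberg's kind, in the IAO basis, at B3LYP-D3(BJ)/def2-SVP. The two carbon-nitrogen bonds of partner A stand at a C6-N2 bond order of 1.32 at the transition state and an N2-C1 bond order of 1.32, and the alkyne bond of partner B stands at a C5-C7 bond order of 2.58. The atoms that meet carry charges that can be read pair by pair. C1 has a charge of -0.33 e on C1 at the reactant end of the path and a charge of -0.27 e on C1 at the transition state. C7 has a charge of -0.21 e on C7 at the reactant end of the path and a charge of -0.22 e on C7 at the transition state. C6 has a charge of -0.16 e on C6 at the reactant end of the path and a charge of -0.11 e on C6 at the transition state. C5 has a charge of -0.03 e on C5 at the reactant end of the path and a charge of -0.07 e on C5 at the transition state. Between the molecules, partner A has given up 0.20 e of charge at the transition state, and partner B has taken up 0.20 e of charge at the transition state.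

The motion across the saddle point is divided between the two contacts: C1-C7 makes up 94% of the stretching of the two forming bonds in the imaginary mode, and C6-C5 makes up 6% of the stretching of the two forming bonds in the imaginary mode. The new bonds themselves stand at a C6-C5 bond order of 0.09 at the transition state and a C1-C7 bond order of 0.25, with a synchronicity of 0.53 at the transition state. Measured against the product, C6-C5 has made 8% of its change in bond order at the transition state, and C1-C7 has made 22% of its change in bond order. The two forming bonds have made 15% of their change in bond order on average. On the place of the saddle point along the path, the blind forecast that the transition state would be early holds: this is an early transition state.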